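The forecaster could see the structures and the list of changing bonds; it could see no number of the calculation. The step as drawn is `O=[S@@:7]1[O:3][CH2:5][CH:1]=[CH:8][C@@H:6]1c1c(F)c(F)c(F)c(F)c1F>>O=[S:7]=[O:3].Fc1c(F)c(F)c(/[CH:6]=[CH:8]/[CH:1]=[CH2:5])c(F)c1F`. The step drawn here, read from left to right, is a retro-hetero-Diels-Alder loss of sulfur dioxide from a sultine to a diene.

The drawing shows a ring of six atoms: S7, O3, C5, C1, C8 and C6. S7 carries a second oxygen outside the ring, C5 is a methylene end, and C6 bears the pentafluorophenyl group and one hydrogen. The double bond of the ring lies between C1 and C8. In the products, C6-S7 and C5-O3 are lost, so S7 leaves with both oxygens. C6-C8 and C1-C5 rise to double bonds, C8-C1 drops to a single bond, and O3-S7 rises to a double bond. The product diene runs from C5 through C1 and C8 to C6, and the aryl ring stays attached to C6.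

The forecaster judged the two breaking bonds to be very different. The forecaster judged C5-O3 to be short and strong on its unsubstituted methylene. The forecaster judged C6-S7 to be long and weak, and it expected the pentafluorophenyl group on C6 to make that bond easier to loosen. The forecaster assumed that each bond would stretch by a similar amount from its usual length, and it inferred a distance for each at the transition state. The forecaster concluded that the saddle would lie midway between ring and fragments and that the transition state would be central. For the barrier, the forecaster reasoned that sulfur dioxide should be an excellent leaving fragment and that the conjugated diene should keep the cost moderate. The forecaster inferred a free-energy barrier from these two points.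

Attention now turns to the calculation, which starts with the shape of the path. The transition state is endo, with the reacting atoms in a ring of six atoms. The path has a single stage, and the saddle point has a single imaginary frequency of 452i cm-1. Within that mode, C6-S7 makes up 9% of the stretching of the two breaking bonds in the imaginary mode, and C5-O3 makes up 91% of the stretching of the two breaking bonds in the imaginary mode.

How far do the two breaking bonds stretch? The optimised ring has a C6-S7 distance of 1.90 Å at the reactant end of the path, and the saddle point has a C6-S7 distance of 2.42 Å at the transition state. The forecast of 2.55 Å for C6-S7 was 0.13 Å too long, which counts as a hit. The carbon-oxygen bond of the ring shows a C5-O3 distance of 1.43 Å at the reactant end of the path, and the saddle point shows a C5-O3 distance of 1.85 Å at the transition state. The forecast of 2.05 Å for C5-O3 was 0.20 Å too long.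

Distances are one measure of the saddle point, and the electrons give another. By bond order is meant the Wiberg bond order in the IAO basis, by charge the IAO charge, at B3LYP-D3(BJ)/def2-SVP. The two breaking bonds show a C6-S7 bond order of 0.32 at the transition state and a C5-O3 bond order of 0.49. In the carbon chain the saddle point has a C6-C8 bond order of 1.34, a C1-C5 bond order of 1.34 and a C8-C1 bond order of 1.49. The departing fragment shows an O3-S7 bond order of 1.08. For the oxygen of the breaking bond, the charges are -0.56 e on O3 at the reactant end of the path and -0.65 e on O3 at the transition state. For the sulfur, the values are 1.24 e on S7 at the reactant end of the path and 1.22 e on S7 at the transition state. Measured against the whole path, C6-S7 stands at 62% of its change in bond order, and C5-O3 stands at 49% of its change in bond order. On average the two breaking bonds stand at 55% of their change in bond order. As to the look of the transition state, the blind forecast that the transition state would be central holds: this is a central transition state.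

How high does the saddle point stand? Unless something else is named, an energy here is a free energy (low modes after Grimme, 1 M) at PBE0-D3(BJ)/def2-TZVP on geometries from B3LYP-D3(BJ)/def2-SVP in the gas phase, and a barrier is counted from the minimum at the reactant end of the path. The step as a whole has a reaction energy in free energy (low modes after Grimme, 1 M) between the minima at the two ends of the path at PBE0-D3(BJ)/def2-TZVP//B3LYP-D3(BJ)/def2-SVP in the gas phase that comes to -0.4 kcal/mol. Between the ring and the saddle point lies a barrier of 16.8 kcal/mol in free energy (low modes after Grimme, 1 M) above the minimum at the reactant end of the path at PBE0-D3(BJ)/def2-TZVP//B3LYP-D3(BJ)/def2-SVP in the gas phase. The blind forecast of 24.0 kcal/mol for the barrier in free energy (low modes after Grimme, 1 M) above the minimum at the reactant end of the path at PBE0-D3(BJ)/def2-TZVP//B3LYP-D3(BJ)/def2-SVP in the gas phase was 7.2 kcal/mol too high.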